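A: Start with the drawing, `COC[C:3](=[CH2:4])/[CH:1]=[CH:5]\[CH3:8]`. C3 carries a methoxymethyl group and is joined to the methylene end C4. C3 is also bonded to C1, C1 to C5, and C5 bears the methyl carbon C8, which holds H8.

B: And the product?

A: `COC/[C:3]([CH3:4])=[CH:1]/[CH:5]=[CH2:8]`. The former H8 now sits on C4, which has turned into a methyl group on C3. The bond H8-C8 breaks and the bond H8-C4 forms. C8 ends as a terminal methylene carbon.

B: What happens to the carbon chain in between?

A: C8-C5 rises to a double bond. C1-C3 rises to a double bond. C5-C1 drops to a single bond. C3-C4 drops to a single bond. The methoxymethyl group stays on C3 throughout.

B: What would one say from the structures alone?

A: The forecaster reasoned that the chain and the moving hydrogen could close a cyclic arrangement. It reasoned that the methyl group and the methylene end already lie on the same side of the diene, so that no isomerisation should be needed. The forecaster judged that the methoxymethyl group is not conjugated with the diene, so the barrier should stay near that of the bare parent chain. It expected a demanding climb, because the hydrogen would be shared between two carbons while the double bonds are partly shifted.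

B: And the timing?

A: The forecaster thought that the energies of the two ends would lie close, so the transition state should be central. It expected the two bonds to hydrogen to change together. It pictured a single continuous motion that would have no resting place on the way.

B: Then follow the path. Conventions, please.

A: For the energies, what follows is electronic energy at B3LYP-D3(BJ)/def2-SVP in the gas phase wherever nothing else is named, with each barrier counted from the minimum at the reactant end of the path. For the bonding, the bond orders are of Wiberg's kind, in the IAO basis and the charges are IAO charges.

B: Where does H8 stand on the reactant side of the stretch?

A: Look at its two distances to carbon: at 27% of the stretch of the path in which the bonds change the electronic energy at B3LYP-D3(BJ)/def2-SVP in the gas phase is 22.6 kcal/mol above the minimum at the reactant end of the path, with H8-C4 at 1.78 Å (bond order 0.13), H8-C8 at 1.15 Å (0.81).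

B: Where is the top?

A: In the calculation the transition state comes at 50% of the stretch of the path in which the bonds change. On the position, the blind forecast that the transition state would be central holds: judged by how far the bond changes have come, the transition state is central.

B: How high is it?

A: The path's own summit amounts to a 32.3 kcal/mol barrier in electronic energy above the minimum at the reactant end of the path at B3LYP-D3(BJ)/def2-SVP in the gas phase. A single-point energy on the same geometries yields a 36.5 kcal/mol barrier in electronic energy above the minimum at the reactant end of the path at ωB97M-V/def2-TZVP//B3LYP-D3(BJ)/def2-SVP in the gas phase.

B: And the number put forward beforehand?

A: The blind forecast of 35.0 kcal/mol for the barrier in electronic energy above the minimum at the reactant end of the path at B3LYP-D3(BJ)/def2-SVP in the gas phase was 2.7 kcal/mol too high.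

B: Now the sequence of the two bonds to H8.

A: Concerning H8-C8 and H8-C4, the blind forecast that the two bonds would change together along the path is left without a verdict here.

B: Is there any pause along the way?

A: About the shape of the path, the forecast that the path would run in one stage holds: the path runs in one stage.

B: Finish at the product side. Where are H8 and its two carbons there?

A: Near the end of the stretch, at 95% of the stretch of the path in which the bonds change the electronic energy at B3LYP-D3(BJ)/def2-SVP in the gas phase is 13.3 kcal/mol above the minimum at the reactant end of the path, with H8-C4 at 1.11 Å (bond order 0.89), H8-C8 at 2.02 Å (0.05).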